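`CC(C)[C:9]#[N+:1][O-:4].C[C:3]#[C:6]CO>>CC(C)[c:9]1[n:1][o:4][c:6](CO)[c:3]1C`

`CC(C)[C:9]#[N+:1][O-:4].C[C:3]#[C:6]Br>>CC(C)[c:9]1[n:1][o:4][c:6](Br)[c:3]1C`

Each of the two reactions drawn here, read from left to right, is a 1,3-dipolar cycloaddition of a nitrile oxide to an alkyne.

One group separates the two reactions: the alkyne carbon C6 carries a hydroxymethyl group in the hydroxymethyl member and a bromine atom in the bromo member. The rest of the two drawings is the same. The nitrile oxide is a chain of three atoms, C9, N1 and O4, with an isopropyl group on C9, a positive formal charge on N1 and a negative formal charge on O4. The alkyne has its triple bond between C3 and C6, and C3 carries a methyl group. Two bonds form in each member: C9-C3 and O4-C6. No bond is drawn as breaking; C9-N1 and C3-C6, both triple on the left of the arrow, are double in the product ring. The changed group sits directly on C6, an atom that gains a bond: the new bond to O4. Each product is an isoxazole, a ring of five atoms in the order C9, N1, O4, C6, C3, with no formal charges. The isopropyl group stays on C9, the methyl group stays on C3, and the hydroxymethyl group or the bromine atom stays on C6.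

The barriers are given in electronic energy, all of them at B3LYP-D3(BJ)/def2-SVP; for either member a barrier is the height above the separated molecules; no lower barrier is named where the two lie within 1.0 kcal/mol; the geometries come from the gas phase for both media.

The barriers in the gas phase are 8.2 kcal/mol for the hydroxymethyl member and 13.9 kcal/mol for the bromo member; between the two lies a gap of 5.7 kcal/mol, the hydroxymethyl member being the lower.

The hydroxymethyl member's barrier stands at 11.2 kcal/mol and the bromo member's at 15.0 kcal/mol in a conductor-like polarizable continuum model of acetonitrile; the gap is 3.8 kcal/mol, and the lower barrier is the hydroxymethyl member's.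

From the gas phase to the conductor-like model of acetonitrile the hydroxymethyl member's barrier moves by +3.0 kcal/mol and the bromo member's by +1.1 kcal/mol; taken as the bromo member's barrier less the hydroxymethyl member's, the gap is +5.7 kcal/mol in the gas phase and +3.8 kcal/mol in the conductor-like model of acetonitrile, a move of 1.9 kcal/mol.

Across 182 counted pairs of 139 reactions in this class, the median size of a barrier's move is 2.0 kcal/mol, that of a gap's move 0.3 kcal/mol; 0.9 kcal/mol or less is the move of eight gaps in ten; among the 99 pairs with a called gap in the gas phase the order is the same in the conductor-like model of acetonitrile for 86, the other way round for none and too close to call for 13; the count takes in this pair too.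

If a further pair of this class is in question, the gap in the conductor-like model of acetonitrile is usually found within 0.9 kcal/mol of the gap in the gas phase; against a gap's 0.3 kcal/mol, a barrier's own median move is 2.0 kcal/mol: twice as much or more; none of these numbers says how accurate the continuum model is.

The gap of this pair moves by 1.9 kcal/mol, which lies beyond the 0.9 kcal/mol that covers eight cases of ten; the order of the two holds, with the hydroxymethyl member the lower in the gas phase as in the conductor-like model of acetonitrile.

How often such an estimate holds was counted on some computed cases of the class; for further cases it may hold less often.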